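`C[C:8](=[C:7]=O)[CH:6](C)C`

Which bonds have to be made and broken among C6, C7, C8 and H6 in `C[C:8](=[C:7]=O)[CH:6](C)C>>C[CH:8]1[C:7](=O)[C:6]1(C)C`? The steps classed with this one are steps that start from one molecule, taken from a public data set and computed anew; they share one pattern of bonds with it: a carbon-carbon bond forms, a carbon-hydrogen bond forms, a carbon-hydrogen bond breaks and a carbon-carbon double bond becomes a single bond. Of a structure only the changing bonds, and which of them have an atom in common, decide on membership; 9 non-hydrogen atoms is the largest member's size.

What is the starting molecule? It is a ketene, open-chained and uncharged. C7 carries the oxygen by a double bond and joins C8 by a second double bond; it bears nothing else. C8 carries a methyl group and C6, and no hydrogen. C6 is the middle carbon of an isopropyl group: two methyl groups, H6 and the bond to C8 are its four substituents.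

What becomes of H6? C6-H6 breaks and C8-H6 forms in the same step.

What happens in the carbon frame? C6-C7 forms, joining the isopropyl carbon to the ketene carbon that bears the oxygen. C8-C7 drops to a single bond.

What is new in the product? A three-membered carbon ring: the product is a cyclopropanone. C6 now bears two methyl groups and two ring bonds, C7 the oxygen and two ring bonds, C8 a methyl group, H6 and two ring bonds.

What do the reacting atoms make at the saddle point? C6, C7, C8 and H6 form a ring of four atoms there.

B3LYP-D3(BJ)/def2-SVP for energies, geometries and harmonic frequencies alike, an ideal gas at 298.15 K and 1 atm; in this class one molecule passes through the saddle point, and barriers count from the minimum at the reactant end of the path. Zero-point energy, thermal enthalpy and entropy all change on the way up; the first two changes, and minus the temperature times the third, make the electronic barrier a free energy of activation. This step's barrier is 68.5 kcal/mol in electronic energy and 65.8 kcal/mol in free energy: a correction of -2.7 kcal/mol. 53 steps counted for the class: a median correction of -3.0 kcal/mol, four in five between -4.1 kcal/mol and -1.1 kcal/mol; this step's correction lies inside that range. On a further step of the class take 3.0 kcal/mol off the electronic barrier and keep a margin of 1.9 kcal/mol: that held in at least four of five counted steps. What the median correction gives here, 65.5 kcal/mol, misses the computed 65.8 kcal/mol by 0.3 kcal/mol: inside the margin.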